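The groups on and next to the reacting atoms stand in the drawing of the step: `COC(=O)[C:7]1=[CH:9][C@H:1]2C[C@@H](SC)[C@@H:4]1[O:2][C:8]2=O>>COC(=O)[C:7]1=[CH:4][C@H](SC)C[CH:1]=[CH:9]1.O=[C:8]=[O:2]`. The step drawn here, read from left to right, is a retro-Diels-Alder loss of carbon dioxide from the bicyclic adduct of a 2-pyrone and an alkene. In the reactant C1 and C4 are the bridgeheads, each bearing one hydrogen, and three bridges of two atoms join them. One bridge is the alkene, C9 and C7, with the methyl ester group on C7 and a hydrogen on C9. The second is a lactone unit, in which the carbonyl carbon C8 is bound to C1 and the ring oxygen O2 is bound to C4. The third is a saturated pair of carbons: a methylene group next to C1, and next to C4 a carbon bearing a methylthio group and one hydrogen. The ester-bearing carbon C7 is a direct neighbour of C4, and C9 is a direct neighbour of C1. The alkene bridge and the saturated bridge close a six-membered carbon ring through the bridgeheads. Two bonds break, C1-C8 and C4-O2, and the lactone bridge departs as carbon dioxide, in which O2-C8 rises to a double bond. In the carbon ring, C1-C9 and C7-C4 each rise to a double bond, and C9-C7 drops to a single bond. The new molecule is a cyclohexadiene: C1 and C4 are now alkene carbons, each with one hydrogen, and the ester group stands on the diene at C7. Both barriers are electronic energies in the gas phase, counted from the reactant at its lowest located minimum, on geometries from B3LYP-D3(BJ)/def2-SVP. Between B3LYP-D3(BJ)/def2-SVP and ωB97M-V/def2-TZVP this step's barrier moves by +6.8 kcal/mol: from 31.8 kcal/mol to 38.6 kcal/mol. Over 244 steps of the class, computed alike, that change has a median of +6.9 kcal/mol; its middle eight tenths run from +6.3 kcal/mol to +7.3 kcal/mol: this step lies inside that span. For a next step computed alike expect the barrier at ωB97M-V/def2-TZVP within 0.6 kcal/mol of its barrier at B3LYP-D3(BJ)/def2-SVP plus the class's median: the sum lay that near in eight of ten or more of the steps counted. With nothing added this step's barriers at B3LYP-D3(BJ)/def2-SVP and at ωB97M-V/def2-TZVP lie 6.8 kcal/mol apart; once the median is added the distance is 0.1 kcal/mol (the sum: 38.7 kcal/mol): within the allowance. The 244 steps counted include this step.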